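`CO[C-:3]([CH:8]=[CH2:9])[N+:2]#[C:7]C`

What stays the same in both reactions is the reacting frame. C3 carries a formal negative charge and is bonded to N2 and to C8. N2 carries a formal positive charge and a triple bond to C7, and C7 bears a methyl group. C8 and C9 share a double bond at the end of the chain. The methoxy member is drawn as `CO[C-:3]([CH:8]=[CH2:9])[N+:2]#[C:7]C>>CO[C:3]1=[CH:8][CH2:9][C:7](C)=[N:2]1`, and the 3-chlorophenyl member as `C[C:7]#[N+:2][C-:3](c1cccc(Cl)c1)[CH:8]=[CH2:9]>>C[C:7]1=[N:2][C:3](c2cccc(Cl)c2)=[CH:8][CH2:9]1`. Each product holds a five-membered ring. In both reactions C7-C9 forms, C3-C8 rises to a double bond, N2-C7 drops to a double bond and C8-C9 drops to a single bond.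

One thing differs: the group on C3, methoxy in one member and 3-chlorophenyl in the other. Where does that put the change? C3 is neither end of C7-C9, but it is an end of C3-C8, a bond that changes in the step. The group therefore sits on a reacting atom, next to C8 and one atom away from the forming ring bond's end C9.

What has to be known? Does the swap touch the barrier at all, and in which direction? What does it do to the new bond at the transition state? Where does each reaction end?

The barrier comes first, and it needs a convention. What follows is electronic energy at ωB97M-V/def2-TZVP on geometries from B3LYP-D3(BJ)/def2-SVP in the gas phase wherever nothing else is named, with each barrier counted from the reactant at its lowest located minimum. For this pair, from the methoxy member to the 3-chlorophenyl member the barrier in electronic energy above the reactant at its lowest located minimum at ωB97M-V/def2-TZVP//B3LYP-D3(BJ)/def2-SVP in the gas phase goes up by 1.1 kcal/mol, from 7.8 kcal/mol to 8.9 kcal/mol.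

A barrier is a single number, and a sceptic wants the structures behind it. By bond order is meant the Wiberg bond order in the IAO basis, at B3LYP-D3(BJ)/def2-SVP. The bond to watch is C7-C9, the one bond that forms. The share of its change in bond order that C7-C9 has made at the transition state of the methoxy member, 24%, and that at the transition state of the 3-chlorophenyl member, 24%, are about the same. Where on the path does that place each transition state? The transition state is early in both members.

What remains to be known is where each step ends. The reaction energy in electronic energy between the separate, relaxed molecules of the two sides at ωB97M-V/def2-TZVP//B3LYP-D3(BJ)/def2-SVP in the gas phase for the methoxy member, -54.4 kcal/mol, is lower than that for the 3-chlorophenyl member, -52.2 kcal/mol.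

One check is left: the pair of barriers taken from the geometry calculation itself. The barrier in electronic energy above the reactant at its lowest located minimum at B3LYP-D3(BJ)/def2-SVP in the gas phase for the 3-chlorophenyl member, 11.5 kcal/mol, is higher than that for the methoxy member, 10.1 kcal/mol.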